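`COC(=O)C[n:7]1[n:4][n:9][c:2](C(=O)OC)[n:1]1`

Let us start on the board with what sits where. The five-membered ring holds four nitrogens and one carbon. C2 carries an ester group directly, and N7 carries a methylene that bears a second ester group. N1 stands between C2 and N7, while N4 sits next to N7 and N9 sits next to C2. The step we want to run is `COC(=O)C[n:7]1[n:4][n:9][c:2](C(=O)OC)[n:1]1>>COC(=O)C[N-:7][N+:1]#[C:2]C(=O)OC.[N:4]#[N:9]`. The step drawn here, read from left to right, is a loss of dinitrogen from a 2,5-disubstituted tetrazole to a nitrile imine. Reading across the arrow, C2-N9 and N7-N4 break. N4 and N9 leave as dinitrogen. In the drawn product C2-N1 is a triple bond, N1 bears the positive charge and N7 bears the negative one.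

What would one expect from these structures alone? The forecaster reasoned that the ring would give up its cyclic delocalization at a heavy cost. It judged that the dinitrogen triple bond would repay this cost only in part. The forecaster judged the barrier from that balance. The ester group on C2 should help the product, and the methylene end should stay a plain anionic center. The dipole would be a reactive species, so the electronic energy should rise from ring to fragments.

How high is the saddle point, then? What follows is electronic energy at ωB97M-V/def2-TZVP on geometries from B3LYP-D3(BJ)/def2-SVP in the gas phase wherever nothing else is named, with each barrier counted from the reactant at its lowest located minimum. The calculation gives a 47.4 kcal/mol barrier in electronic energy above the reactant at its lowest located minimum at ωB97M-V/def2-TZVP//B3LYP-D3(BJ)/def2-SVP in the gas phase for the loss of dinitrogen. The blind forecast of 39.0 kcal/mol for the barrier in electronic energy above the reactant at its lowest located minimum at ωB97M-V/def2-TZVP//B3LYP-D3(BJ)/def2-SVP in the gas phase lies 8.4 kcal/mol under the calculated value.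

That figure is bare electronic energy, and we now walk it through the other kinds of energy. Zero-point energy is the energy of vibration that a molecule retains even in its lowest vibrational state. With that term included we reach a 43.7 kcal/mol barrier in electronic energy with zero-point energy above the reactant at its lowest located minimum at ωB97M-V/def2-TZVP//B3LYP-D3(BJ)/def2-SVP in the gas phase. Enthalpy comes next, with a 44.5 kcal/mol barrier in enthalpy above the reactant at its lowest located minimum at ωB97M-V/def2-TZVP//B3LYP-D3(BJ)/def2-SVP in the gas phase. For free energy the calculation places a 42.5 kcal/mol barrier in free energy (harmonic, 1 atm) above the reactant at its lowest located minimum at ωB97M-V/def2-TZVP//B3LYP-D3(BJ)/def2-SVP in the gas phase. The low modes after Grimme give a 42.8 kcal/mol barrier in free energy (low modes after Grimme, 1 atm) above the reactant at its lowest located minimum at ωB97M-V/def2-TZVP//B3LYP-D3(BJ)/def2-SVP in the gas phase. Turning to the other standard state, we write down a 42.5 kcal/mol barrier in free energy (harmonic, 1 M) above the reactant at its lowest located minimum at ωB97M-V/def2-TZVP//B3LYP-D3(BJ)/def2-SVP in the gas phase. Its partner with the Grimme low modes is a 42.8 kcal/mol barrier in free energy (low modes after Grimme, 1 M) above the reactant at its lowest located minimum at ωB97M-V/def2-TZVP//B3LYP-D3(BJ)/def2-SVP in the gas phase.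

Now we keep the geometries and change the method. Side by side, the barrier in electronic energy above the reactant at its lowest located minimum in the gas phase, always with the saddle point and the minima on both sides as optimised at B3LYP-D3(BJ)/def2-SVP, comes to 39.4 kcal/mol at B3LYP-D3(BJ)/def2-SVP, 39.1 kcal/mol at B3LYP/6-31G(d), 36.0 kcal/mol at B3LYP-D3(BJ)/def2-TZVP, 46.2 kcal/mol at PBE0-D3(BJ)/def2-TZVP and 47.4 kcal/mol at ωB97M-V/def2-TZVP. We can also read each method against the level of the geometry. Going from B3LYP-D3(BJ)/def2-SVP to B3LYP/6-31G(d)//B3LYP-D3(BJ)/def2-SVP, in electronic energy in the gas phase, moves the barrier, counted from the reactant at its lowest located minimum, by 0.3 kcal/mol, which counts as about the same. Next on the board, going from B3LYP-D3(BJ)/def2-SVP to B3LYP-D3(BJ)/def2-TZVP//B3LYP-D3(BJ)/def2-SVP, in electronic energy in the gas phase, lowers the barrier, counted from the reactant at its lowest located minimum, by 3.4 kcal/mol. Then going from B3LYP-D3(BJ)/def2-SVP to PBE0-D3(BJ)/def2-TZVP//B3LYP-D3(BJ)/def2-SVP, in electronic energy in the gas phase, raises the barrier, counted from the reactant at its lowest located minimum, by 6.8 kcal/mol.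

Solvent comes in at the end of this walk. Going from the gas phase to a conductor-like polarizable continuum model of toluene at B3LYP-D3(BJ)/def2-SVP, in electronic energy, raises the barrier, counted from the reactant at its lowest located minimum, by 2.3 kcal/mol. Then going from the gas phase to the SMD (solvation model based on density) continuum model of toluene at B3LYP-D3(BJ)/def2-SVP, in electronic energy, raises the barrier, counted from the reactant at its lowest located minimum, by 3.1 kcal/mol. For the polar end of the board, going from the gas phase to a conductor-like polarizable continuum model of acetonitrile at B3LYP-D3(BJ)/def2-SVP, in electronic energy, raises the barrier, counted from the reactant at its lowest located minimum, by 4.1 kcal/mol. Finally, going from the gas phase to the SMD (solvation model based on density) continuum model of acetonitrile at B3LYP-D3(BJ)/def2-SVP, in electronic energy, raises the barrier, counted from the reactant at its lowest located minimum, by 5.6 kcal/mol.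

Where does the step lead? We note an 18.7 kcal/mol reaction energy in electronic energy between the minima at the two ends of the path at B3LYP-D3(BJ)/def2-SVP in the gas phase. The path ends with a 21.6 kcal/mol reaction energy in electronic energy between the minima at the two ends of the path at ωB97M-V/def2-TZVP//B3LYP-D3(BJ)/def2-SVP in the gas phase. The fragments show a 21.7 kcal/mol reaction energy in electronic energy between the separate, relaxed molecules of the two sides at ωB97M-V/def2-TZVP//B3LYP-D3(BJ)/def2-SVP in the gas phase. The blind forecast of 22.0 kcal/mol for the reaction energy in electronic energy between the separate, relaxed molecules of the two sides at ωB97M-V/def2-TZVP//B3LYP-D3(BJ)/def2-SVP in the gas phase lies 0.3 kcal/mol over the calculated value and counts as a hit.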